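Let us start with what the drawing tells you: `C1CC1[N+:8](=[CH2:9])[O-:4].CO/[CH:3]=[CH:5]/C#N>>CO[C@H:3]1[CH2:9][N:8](C2CC2)[O:4][C@@H:5]1C#N`. On one side you have N8, which carries O4, the methylene end C9 and a cyclopropyl group. On the other side you have an alkene, with a methoxy group on C3 and a cyano group on C5. Which bonds must form? C9-C3 and O4-C5, and these two new bonds close a ring of five atoms. The second member, `[CH2:9]=[N+:8]([O-:4])CC`, meets the same alkene, `CO/C=C/C#N`, and carries an ethyl group on N8 in place of the cyclopropyl group. Where does the change sit, then? N8 gains no new bond, but it stands next to both C9 and O4, the two atoms of this partner that do.

What would you expect from the structures alone? The forecaster reasoned that a group one atom removed from both forming bonds would disturb them only slightly. It expected the cyclopropyl group to be a slightly better donor than the ethyl group through its bent ring bonds. The forecaster judged that the differences in shape between the two groups would nearly cancel. The forecaster concluded that the two barriers would be effectively the same.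

Now to the calculation: here the level is ωB97M-V/def2-TZVP//B3LYP-D3(BJ)/def2-SVP in the gas phase, energies are told in electronic energy and a barrier is measured from the separated molecules, save where something else is named. Each member's transition state is the endo one; the exo paths are not compared here. The blind forecast that the two barriers would come out about the same does not hold: the barrier in electronic energy above the separated molecules at ωB97M-V/def2-TZVP//B3LYP-D3(BJ)/def2-SVP in the gas phase for the ethyl member, 19.2 kcal/mol, is lower than that for the cyclopropyl member, 20.3 kcal/mol. For the size of the gap, the blind forecast of 0.5 kcal/mol for the gap between the two barriers in electronic energy above the separated molecules at ωB97M-V/def2-TZVP//B3LYP-D3(BJ)/def2-SVP in the gas phase came out 0.6 kcal/mol too small. In the calculation, the barrier in electronic energy above the separated molecules at ωB97M-V/def2-TZVP//B3LYP-D3(BJ)/def2-SVP in the gas phase of the cyclopropyl member lies 1.1 kcal/mol above that of the ethyl member.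

Now step inside the two transition states. Charges are IAO charges and bond orders are Wiberg bond orders in the IAO basis, at B3LYP-D3(BJ)/def2-SVP. Take the cyclopropyl member, with its group on N8: which of C9-C3 and O4-C5 has come further? C9-C3 is further along than O4-C5 at the transition state of the cyclopropyl member. And with the ethyl group on N8? At the transition state of the ethyl member, O4-C5 is less advanced than C9-C3. How evenly do the two bonds change in each member? The synchronicity at the transition state of the cyclopropyl member, 0.63, is smaller than that at the transition state of the ethyl member, 0.75. Where does each saddle point sit along the path? The transition state is central in both members.

Now the atoms. The two members are about the same in the mean share of their change in bond order that the two forming bonds have made, the charge on C9, the charge on O4 and the charge on C3, all at the transition state. That leaves C5, the carbon with the cyano group: there the charge on C5 at the transition state of the cyclopropyl member, -0.23 e, is more negative than that at the transition state of the ethyl member, -0.20 e.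

Where does the step end? The reaction energy in electronic energy between the separate, relaxed molecules of the two sides at ωB97M-V/def2-TZVP//B3LYP-D3(BJ)/def2-SVP in the gas phase for the ethyl member, -25.3 kcal/mol, and that for the cyclopropyl member, -25.6 kcal/mol, are about the same. One more pair of barriers remains. The barrier in electronic energy above the separated molecules at B3LYP-D3(BJ)/def2-SVP in the gas phase for the ethyl member, 13.6 kcal/mol, and that for the cyclopropyl member, 13.2 kcal/mol, are about the same.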